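Exam question: what happens, bond by bond, along the path of the step `FC(F)(F)c1ccc(/[CH:2]=[CH:5]\[CH2:4][N:6]=[N+:3]=[N-:9])cc1>>FC(F)(F)c1ccc([C@@H:2]([N:9]=[N+:3]=[N-:6])[CH:5]=[CH2:4])cc1`?

The step drawn here, read from left to right, is a [3,3]-sigmatropic shift of an allylic azide (Winstein rearrangement).

At the reactant end of the path stands `[N-:9]=[N+:3]=[N:6][CH2:4]/[CH:5]=[CH:2]\c1ccc(C(F)(F)F)cc1`. C4 is a methylene carbon, and it carries the azide group through N6. From N6 the azide group runs on through the central N3 to the terminal N9; as drawn, N3 bears a formal positive charge and N9 a formal negative charge. C4 is also bonded to C5, and C5 is joined by a double bond to C2. C2 carries one hydrogen and a benzene ring, and the trifluoromethyl group stands on that ring, para to the carbon that bears C2. The three carbons C4, C5 and C2 make up the allylic unit, and the three nitrogens N6, N3 and N9 make up the azide group. Read as a chain, the atoms run C2, C5, C4, N6, N3, N9, and C2 and N9 are its two ends.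

On the other side stands `[CH2:4]=[CH:5][C@H:2]([N:9]=[N+:3]=[N-:6])c1ccc(C(F)(F)F)cc1`. There C2 carries the azide group through N9, N6 is the terminal nitrogen, and C4 is a terminal methylene carbon joined by a double bond to C5. As drawn, N9-C2 forms and N6-C4 breaks. C4-C5 rises to a double bond, and C5-C2 drops to a single bond. N3 stays the central nitrogen of the azide group.

To follow the path, energies and bond orders need a common measure. Barriers are counted from the minimum at the reactant end of the path; unless something else is named they are given in electronic energy, in the gas phase, at B3LYP-D3(BJ)/def2-SVP. For the bonds, the bond orders are of Wiberg's kind, in the IAO basis.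

The atoms to watch are N9 with C2 on one side and N6 with C4 on the other. 3% into the stretch of the path in which the bonds change, the electronic energy at B3LYP-D3(BJ)/def2-SVP in the gas phase stands at 9.8 kcal/mol above the minimum at the reactant end of the path; N9-C2 is 2.69 Å long (bond order 0.03), N6-C4 is 1.54 Å long (0.88).

Where on the path does the transition state lie? The transition state comes at 50% of the stretch of the path in which the bonds change.

The pairs to read there are again N9 with C2 and N6 with C4. 50% into the stretch of the path in which the bonds change, the electronic energy at B3LYP-D3(BJ)/def2-SVP in the gas phase stands at 25.9 kcal/mol above the minimum at the reactant end of the path; N9-C2 is 2.15 Å long (bond order 0.33), N6-C4 is 2.16 Å long (0.32). At 50% of that stretch the path is not yet at its end: the energy there lies 22.7 kcal/mol above the minimum at the product end of the path. The step carries a reaction energy of 3.2 kcal/mol in electronic energy between the minima at the two ends of the path at B3LYP-D3(BJ)/def2-SVP in the gas phase.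

How high is the barrier of this step? The calculation gives a 25.9 kcal/mol barrier in electronic energy above the minimum at the reactant end of the path at B3LYP-D3(BJ)/def2-SVP in the gas phase. Right beside it stands a 28.5 kcal/mol barrier in electronic energy above the minimum at the reactant end of the path at ωB97M-V/def2-TZVP//B3LYP-D3(BJ)/def2-SVP in the gas phase.

Do N6-C4 and N9-C2 change together or one after the other? Along the path N9-C2 lags behind N6-C4.

At which point of the stretch does each of them reach the middle of its change? N6-C4 reaches half of its change at 38% of the stretch of the path in which the bonds change, and N9-C2 reaches half of its change at 62% of that stretch.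

Which of the two has come further at the transition state? N6-C4 is further along than N9-C2 at the transition state.

And how far have the two come there? The two forming and breaking bonds have made 51% of their change in bond order at the transition state, on average: by that measure (under 40% early, over 60% late) it is central; where it lies on the way, in per cent of the stretch, is another measure.

Along the path the bonds change in one stage.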